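We begin with the ring of six atoms in which the bonds change at the saddle point, and we write the step on the board so that everyone can read those atoms off it: `F/[CH:8]=[CH:6]/[CH:2]=[CH2:1].FC(F)[CH:7]=[O:9]>>FC(F)[C@H:7]1[CH2:1][CH:2]=[CH:6][C@@H:8](F)[O:9]1`.

Going round the reacting atoms at the saddle point, we pass C1, C2, C6 and C8 of `[CH2:1]=[CH:2]/[CH:6]=[CH:8]/F`, then O9 and C7 of `[O:9]=[CH:7]C(F)F`. C8 carries the fluorine. C7 carries the difluoromethyl group. C1 is the methylene end of the chain.

The step drawn here, read from left to right, is a hetero-Diels-Alder reaction of a diene with a heterodienophile.

Two bonds form: C1-C7 is one new bond and C8-O9 is the other. Now we look at the product, `FC(F)[C@H:7]1[CH2:1][CH:2]=[CH:6][C@@H:8](F)[O:9]1`. There C2-C6 rises to a double bond. C1-C2 drops to a single bond, and so does C6-C8. C7-O9 drops to a single bond as well. The saddle point is endo, with the difluoromethyl group as the reference group.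

The saddle point and the minima on both sides were optimised at B3LYP-D3(BJ)/def2-SVP, and every other level is a single point on those geometries. So we have two things to ask. How high is this saddle point at each level? And what does going from the geometry's own level to each of the others do to the barrier? Before any number goes up on the board, we fix the convention: unless the sentence names something else, read every energy as electronic energy at B3LYP-D3(BJ)/def2-SVP in the gas phase and every barrier as measured from the separated molecules.

We take the shifts first, one functional after another, and within one functional one basis set after another. To begin, set against B3LYP-D3(BJ)/def2-SVP, B3LYP-D3(BJ)/def2-TZVP//B3LYP-D3(BJ)/def2-SVP raises the barrier, counted from the separated molecules, by 5.1 kcal/mol; both barriers are in electronic energy in the gas phase. Next on our list, set against B3LYP-D3(BJ)/def2-SVP, M06-2X/6-311+G(d,p)//B3LYP-D3(BJ)/def2-SVP raises the barrier, counted from the separated molecules, by 4.3 kcal/mol; both barriers are in electronic energy in the gas phase. Then we write down the third entry: set against B3LYP-D3(BJ)/def2-SVP, PBE0-D3(BJ)/def2-SVP//B3LYP-D3(BJ)/def2-SVP lowers the barrier, counted from the separated molecules, by 2.1 kcal/mol; both barriers are in electronic energy in the gas phase. Two entries remain, and they share a name up to the basis set. For the first of them, set against B3LYP-D3(BJ)/def2-SVP, ωB97X-D/def2-SVP//B3LYP-D3(BJ)/def2-SVP raises the barrier, counted from the separated molecules, by 3.2 kcal/mol; both barriers are in electronic energy in the gas phase. For the second, set against B3LYP-D3(BJ)/def2-SVP, ωB97X-D/def2-TZVP//B3LYP-D3(BJ)/def2-SVP raises the barrier, counted from the separated molecules, by 7.8 kcal/mol; both barriers are in electronic energy in the gas phase.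

Now we come to the barriers themselves, in the same order of levels. On the geometries optimised at B3LYP-D3(BJ)/def2-SVP, the saddle point's and those of the minima on both sides, the barrier in electronic energy above the separated molecules in the gas phase comes to 9.5 kcal/mol at B3LYP-D3(BJ)/def2-SVP, 14.6 kcal/mol at B3LYP-D3(BJ)/def2-TZVP, 13.8 kcal/mol at M06-2X/6-311+G(d,p), 7.4 kcal/mol at PBE0-D3(BJ)/def2-SVP, 12.7 kcal/mol at ωB97X-D/def2-SVP and 17.3 kcal/mol at ωB97X-D/def2-TZVP.

We turn to the other end of the step, the product set against the two starting molecules, again in the same order of levels. At the geometry's own level, the calculation has a -40.9 kcal/mol reaction energy in electronic energy between the separate, relaxed molecules of the two sides at B3LYP-D3(BJ)/def2-SVP in the gas phase. Beside it we write a -32.8 kcal/mol reaction energy in electronic energy between the separate, relaxed molecules of the two sides at B3LYP-D3(BJ)/def2-TZVP//B3LYP-D3(BJ)/def2-SVP in the gas phase. The next line carries a -42.9 kcal/mol reaction energy in electronic energy between the separate, relaxed molecules of the two sides at M06-2X/6-311+G(d,p)//B3LYP-D3(BJ)/def2-SVP in the gas phase. Then comes a -49.4 kcal/mol reaction energy in electronic energy between the separate, relaxed molecules of the two sides at PBE0-D3(BJ)/def2-SVP//B3LYP-D3(BJ)/def2-SVP in the gas phase. The pair that shares a name starts with a -46.4 kcal/mol reaction energy in electronic energy between the separate, relaxed molecules of the two sides at ωB97X-D/def2-SVP//B3LYP-D3(BJ)/def2-SVP in the gas phase. Our list closes with a -38.6 kcal/mol reaction energy in electronic energy between the separate, relaxed molecules of the two sides at ωB97X-D/def2-TZVP//B3LYP-D3(BJ)/def2-SVP in the gas phase.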